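In `[H]/[N:7]=[C:1](\C)N.[H]/N=[CH:9]/[N:8](N)N>>[H]/N=[CH:9]/[C:1](C)(N)[NH:7][N:8](N)N`, the bonds to be made are C1-C9 and N7-N8, and the bond to be broken is N8-C9. The steps of one class all share one pattern of changing bonds between the same elements; in this step a carbon-carbon bond forms, a nitrogen-nitrogen bond forms, a carbon-nitrogen bond breaks and a carbon-nitrogen double bond becomes a single bond; the members are steps that start from two molecules, taken from a public data set and computed anew. Of a structure only the changing bonds, and which of them have an atom in common, decide on membership; 10 non-hydrogen atoms is the largest member's size. One partner, `[H]/[N:7]=[C:1](\C)N`, has C1 carrying a methyl group and an amino group and doubly bonded to N7, which bears one hydrogen. The other partner, `[H]/N=[CH:9]/[N:8](N)N`, has C9 carrying one hydrogen, a double bond to an imine nitrogen with its own hydrogen, and a single bond to N8. N8 bears two amino groups beside C9, and each of these joins it through a nitrogen-nitrogen single bond. That partner comes apart at its carbon-nitrogen single bond, and its two fragments add across the double bond of the other molecule: the carbon fragment to C1, the nitrogen fragment to N7. C1-N7 drops to a single bond. At the saddle point, C1, N7, N8 and C9 form a ring of four atoms. In the product, `[H]/N=[CH:9]/[C:1](C)(N)[NH:7][N:8](N)N`, C1 is a saturated carbon bearing C9 and N7 beside its methyl and amino groups, N7 bears C1, N8 and one hydrogen, N8 bears N7 and two amino groups, and C9 bears C1, one hydrogen and the imine nitrogen. The geometries come from B3LYP-D3(BJ)/def2-SVP; the barriers, electronic energies in the gas phase, count from the separated molecules. This step's barrier reads 76.1 kcal/mol at B3LYP-D3(BJ)/def2-SVP and 85.5 kcal/mol at ωB97M-V/def2-TZVP, a move by +9.4 kcal/mol. The 44 steps of its class computed alike show +6.7 kcal/mol in the median for that change, eight of ten between +4.8 kcal/mol and +9.7 kcal/mol: this step lies inside that span. For a next step computed alike expect the barrier at ωB97M-V/def2-TZVP within 3.0 kcal/mol of its barrier at B3LYP-D3(BJ)/def2-SVP plus the class's median: in the class itself that held for eight of ten or more of the steps. Left as it stands, this step's 76.1 kcal/mol at B3LYP-D3(BJ)/def2-SVP lies 9.4 kcal/mol from its barrier at ωB97M-V/def2-TZVP; once the median is added the distance is 2.7 kcal/mol (the sum: 82.8 kcal/mol): within the allowance. This step is itself among the 44 steps counted.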